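In the fluorinated diene `F[C:4]([CH:5]=[CH2:8])=[CH2:2]`, fluorine stands on C4, next to the methylene end C2, and the other methylene end, C8, stands on C5, which carries hydrogen. In the partner `c1ccc([C:7](c2ccccc2)=[S:6])cc1`, two phenyl groups stand on C7, the carbon doubly bonded to S6. The two combine in `F[C:4]([CH:5]=[CH2:8])=[CH2:2].c1ccc([C:7](c2ccccc2)=[S:6])cc1>>F[C:4]1=[CH:5][CH2:8][S:6][C:7](c2ccccc2)(c2ccccc2)[CH2:2]1`. As drawn, from left to right, this step is a hetero-Diels-Alder reaction of a diene with a thiocarbonyl compound.

The new bonds are C2-C7 and C8-S6. C4-C5 rises to a double bond. C2-C4 drops to a single bond, C5-C8 drops to a single bond, and C7-S6 drops to a single bond. The product carries a six-membered ring with sulfur in it.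

The saddle point and the minima on both sides were optimised at B3LYP-D3(BJ)/def2-SVP, and every other level in this discussion is a single point on those geometries. How high is the barrier at the level of the geometry, and how far does the number differ at the others? Which way does each shift go? Unless something else is named, barriers are counted from the separated molecules and given in electronic energy, in the gas phase, at B3LYP-D3(BJ)/def2-SVP.

For the first of the single points, with B3LYP-D3(BJ)/def2-SVP as the reference, B3LYP/6-31G(d)//B3LYP-D3(BJ)/def2-SVP gives a barrier, counted from the separated molecules, that is 15.3 kcal/mol higher, in electronic energy in the gas phase. Turning to a second functional, with B3LYP-D3(BJ)/def2-SVP as the reference, PBE0-D3(BJ)/def2-SVP//B3LYP-D3(BJ)/def2-SVP gives a barrier, counted from the separated molecules, that is 2.0 kcal/mol lower, in electronic energy in the gas phase. A third functional comes with two basis sets, and on the first of them, with B3LYP-D3(BJ)/def2-SVP as the reference, ωB97X-D/def2-SVP//B3LYP-D3(BJ)/def2-SVP gives a barrier, counted from the separated molecules, that is 5.2 kcal/mol higher, in electronic energy in the gas phase. On the second basis set, with B3LYP-D3(BJ)/def2-SVP as the reference, ωB97X-D/6-311+G(d,p)//B3LYP-D3(BJ)/def2-SVP gives a barrier, counted from the separated molecules, that is 7.7 kcal/mol higher, in electronic energy in the gas phase.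

Now the barriers themselves, beginning at the level of the geometry, which has an 8.8 kcal/mol barrier above the separated molecules, in electronic energy at B3LYP-D3(BJ)/def2-SVP in the gas phase. The first single point gives a 24.1 kcal/mol barrier above the separated molecules, in electronic energy at B3LYP/6-31G(d)//B3LYP-D3(BJ)/def2-SVP in the gas phase. With the second functional the calculation arrives at a 6.8 kcal/mol barrier above the separated molecules, in electronic energy at PBE0-D3(BJ)/def2-SVP//B3LYP-D3(BJ)/def2-SVP in the gas phase. The third functional has, on its first basis set, a 14.0 kcal/mol barrier above the separated molecules, in electronic energy at ωB97X-D/def2-SVP//B3LYP-D3(BJ)/def2-SVP in the gas phase. Its second basis set gives a 16.5 kcal/mol barrier above the separated molecules, in electronic energy at ωB97X-D/6-311+G(d,p)//B3LYP-D3(BJ)/def2-SVP in the gas phase.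

What of the product, counted against the starting molecules? The level of the geometry has a reaction energy of -31.9 kcal/mol between the separate, relaxed molecules of the two sides, in electronic energy at B3LYP-D3(BJ)/def2-SVP in the gas phase. The first single point gives a reaction energy of -17.8 kcal/mol between the separate, relaxed molecules of the two sides, in electronic energy at B3LYP/6-31G(d)//B3LYP-D3(BJ)/def2-SVP in the gas phase. The second functional gives a reaction energy of -41.8 kcal/mol between the separate, relaxed molecules of the two sides, in electronic energy at PBE0-D3(BJ)/def2-SVP//B3LYP-D3(BJ)/def2-SVP in the gas phase. The third functional has, on its first basis set, a reaction energy of -38.9 kcal/mol between the separate, relaxed molecules of the two sides, in electronic energy at ωB97X-D/def2-SVP//B3LYP-D3(BJ)/def2-SVP in the gas phase. Its second basis set gives a reaction energy of -34.7 kcal/mol between the separate, relaxed molecules of the two sides, in electronic energy at ωB97X-D/6-311+G(d,p)//B3LYP-D3(BJ)/def2-SVP in the gas phase.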